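`CC(=O)[N-:7][N+:9](C)=[CH2:8].c1ccc([C:5]#[CH:1])nc1>>CC(=O)[N:7]1[N:9](C)[CH2:8][C:5](c2ccccn2)=[CH:1]1`

`CC(=O)[N-:7][N+:9](C)=[CH2:8].CC(C)[C:5]#[CH:1]>>CC(=O)[N:7]1[N:9](C)[CH2:8][C:5](C(C)C)=[CH:1]1`

The pair shown is made of two reactions of a single class: each time, from left to right as drawn, a 1,3-dipolar cycloaddition of an azomethine imine to an alkyne.

The single change between the two reactions lies at C5: in the 2-pyridyl member this carbon bears a 2-pyridyl ring, bonded through the ring carbon adjacent to the ring nitrogen, and in the isopropyl member it bears an isopropyl group, bonded through that group's central carbon. On the left-hand side of each member stand two separate molecules. One is the same azomethine imine in both: N7 carries an acetyl group and a formal negative charge, and it is bonded to N9, which carries a methyl group and a formal positive charge and is joined by a double bond to the methylene carbon C8. The other is an alkyne, with a triple bond between C5 and the terminal carbon C1.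

The right-hand side of each member is a single molecule built on a five-membered ring. The ring runs N7, N9, C8, C5, C1 and back to N7. The new bonds are C8-C5 and N7-C1. C8-N9 drops to a single bond, and C5-C1, a triple bond on the left-hand side, is a double bond on the right-hand side. The formal charges on N7 and N9 are gone. As drawn, no bond between these atoms is broken outright. On both sides the changed group sits directly on C5, an atom whose bonds change: an end of the alkyne on the left-hand side, a ring atom on the right-hand side.

Two reaction energies within 1.0 kcal/mol of each other are too close to call; otherwise the more negative one is named as the lower; for both members the reaction energy is taken between the separate, relaxed molecules of the two sides, right-hand side less left-hand side; structures are not part of the comparison: reactants and products are those optimised at B3LYP-D3(BJ)/def2-SVP for both levels; the reaction energies compared are electronic ones, for the gas phase.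

At B3LYP-D3(BJ)/def2-SVP the 2-pyridyl member shows a reaction energy of -70.9 kcal/mol, the isopropyl member one of -64.0 kcal/mol; the two differ by 6.9 kcal/mol, with the 2-pyridyl member the lower.

The reaction energies at B3LYP-D3(BJ)/def2-TZVP are -62.1 kcal/mol (the 2-pyridyl member) and -55.6 kcal/mol (the isopropyl member): the 2-pyridyl member is lower in reaction energy by 6.5 kcal/mol.

The difference, the isopropyl member's reaction energy less the 2-pyridyl member's, is what a formal exchange would cost or give: the isopropyl member's reaction forwards together with the 2-pyridyl member's backwards.

The 2-pyridyl member's reaction energy shifts by +8.8 kcal/mol between B3LYP-D3(BJ)/def2-SVP and B3LYP-D3(BJ)/def2-TZVP; the isopropyl member's shifts by +8.4 kcal/mol; the difference reads +6.9 kcal/mol at B3LYP-D3(BJ)/def2-SVP and +6.5 kcal/mol at B3LYP-D3(BJ)/def2-TZVP and so changes by 0.4 kcal/mol.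

From 257 reactions of this class 263 pairs were formed and counted: the median sizes are 9.1 kcal/mol for the shift of a reaction energy and 0.4 kcal/mol for the change of a difference; in eight pairs out of ten the change stays at 0.8 kcal/mol or less; of 197 pairs with a lower member at B3LYP-D3(BJ)/def2-SVP, that member is still the lower at B3LYP-D3(BJ)/def2-TZVP in 189, the other one in none, and the call is too close in 8; the pairs counted for the class include this pair.

Looking ahead to the next pair of this class, carry the difference at B3LYP-D3(BJ)/def2-SVP over unchanged; eight times out of ten the difference at B3LYP-D3(BJ)/def2-TZVP lies within 0.8 kcal/mol of that; the lower member stays the lower in 189 of 197 pairs that can be ranked; single reaction energies are shifted at least twice as much, 9.1 kcal/mol against 0.4 kcal/mol in the median; agreement between the two settings is counted; the accuracy of either level is a separate matter.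

Carried over unchanged, this pair's difference would be off by 0.4 kcal/mol, within the 0.8 kcal/mol allowed; at B3LYP-D3(BJ)/def2-SVP as at B3LYP-D3(BJ)/def2-TZVP, the lower reaction energy belongs to the 2-pyridyl member.

How often such an estimate holds was counted on some computed cases of the class; for further cases it may hold less often.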